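`[CH2:5]=[O+:4][O-:3].CO[C:7](C)=[CH2:8]>>CO[C:7]1(C)[CH2:5][O:4][O:3][CH2:8]1`

`[CH2:5]=[O+:4][O-:3].C[C:7](c1ccccc1)=[CH2:8]>>C[C:7]1(c2ccccc2)[CH2:5][O:4][O:3][CH2:8]1`

The two reactions shown share their class: either one, taken from left to right as drawn, is a 1,3-dipolar cycloaddition of a carbonyl oxide to an alkene.

The single change between the two structures is the group on C7: a methoxy group in the methoxy member, a phenyl group in the phenyl member. On the left-hand side of each reaction stand two separate molecules. One is the carbonyl oxide, with C5 double-bonded to O4, a formal plus charge on O4 and a formal minus charge on O3. The other is an alkene with a double bond between C7 and C8, where C8 is a methylene end and C7 bears a methyl group and the changed group. On the right-hand side of each stands one molecule, a ring of five atoms: three carbons and two oxygens. The ring runs C7, C5, O4, O3, C8 and back to C7. In both members, two bonds form: C5-C7 and O3-C8. C5-O4 drops to a single bond, C7-C8 drops to a single bond, and the formal charges on O4 and O3 are gone. The changed group sits directly on C7, an atom whose bonds change, on both sides of each reaction. In the methoxy member its oxygen is the atom bonded to C7; in the phenyl member a ring carbon is.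

A difference of 1.0 kcal/mol or less is too close to call; above that, the lower reaction energy is the more negative or less positive one; only the kind of energy changes; level and medium stay B3LYP-D3(BJ)/def2-SVP and the gas phase; either member's reaction energy is a difference between the separate, relaxed molecules of the two sides: right-hand side less left-hand side; neither kind of energy has structures of its own: structures and harmonic frequencies are those of B3LYP-D3(BJ)/def2-SVP; in the zero-point-corrected energy each molecule's electronic energy is raised by the zero-point energy of its harmonic vibrations.

The reaction energies in electronic energy are -59.3 kcal/mol (the methoxy member) and -63.3 kcal/mol (the phenyl member): the phenyl member is lower in reaction energy by 4.0 kcal/mol.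

Taken in the zero-point-corrected energy, the reaction energy is -54.5 kcal/mol in the methoxy member's case and -57.9 kcal/mol in the phenyl member's, so that the phenyl member lies 3.4 kcal/mol lower.

The phenyl member's reaction energy less the methoxy member's equals the energy of an exchange on paper, in which the phenyl member's reaction runs forwards and the methoxy member's backwards.

From electronic energy to the zero-point-corrected energy, +4.8 kcal/mol is the shift of the methoxy member's reaction energy and +5.4 kcal/mol that of the phenyl member's; that takes the difference from -4.0 kcal/mol to -3.4 kcal/mol: a change of 0.6 kcal/mol.

For this class the count runs over 196 pairs, which draw on 175 reactions: the median shift of a reaction energy is 5.2 kcal/mol in size, the median change of a difference 0.2 kcal/mol; eight in ten differences change by 0.4 kcal/mol or less; for the 136 pairs that can be ranked in electronic energy, the ranking in the zero-point-corrected energy is the same in 130, reversed in none and too close to call in 6; this pair was itself counted.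

If the pair is a new one of this class, take the difference as it stands in electronic energy and use that value in the zero-point-corrected energy: eight pairs out of ten stay within 0.4 kcal/mol; of the 136 ranked pairs the ranking survives in 130; one reaction energy alone shifts by 5.2 kcal/mol in the median, at least double the 0.2 kcal/mol of a difference; the 0.4 kcal/mol reflects how the differences scatter, not how accurate the harmonic treatment is.

The rule, applied to this pair, misses by 0.6 kcal/mol, outside the 0.4 kcal/mol allowed; the ranking is the same both times: the phenyl member lies lower in electronic energy and in the zero-point-corrected energy.

How often such an estimate holds was counted on some computed cases of the class; for further cases it may hold less often.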